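Which bonds have to be made and broken? In `O=[C:4]1[CH2:1][C@@:6](c2cccc(Cl)c2)(C(F)(F)F)[O:9]1>>O=[C:4]=[O:9].FC(F)(F)[C:6](c1cccc(Cl)c1)=[CH2:1]`, C1-C4 is lost and C6-O9 is lost: two bonds break, and both belong to the same ring.

The step drawn here, read from left to right, is a loss of carbon dioxide from a beta-lactone ([2+2] cycloreversion to an alkene).

What is the molecule on the left? The reactant `O=[C:4]1[CH2:1][C@@:6](c2cccc(Cl)c2)(C(F)(F)F)[O:9]1` contains a four-membered ring. Its ring atoms are C4, C1, C6 and O9. C4 is joined to C1 and O9, and it also carries a carbonyl oxygen outside the ring. O9 links C4 to C6. C1 is a methylene carbon with two hydrogens, and it links C4 to C6 on the other side.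

What sits at C6? Beyond its two ring neighbours, C6 carries a meta-chlorophenyl ring and a trifluoromethyl group. These four different partners make C6 a stereocentre in the reactant.

What stands on the right? There are two separate molecules. One is carbon dioxide, `O=[C:4]=[O:9]`, in which C4 holds O9 and the former carbonyl oxygen. The other is the alkene `[CH2:1]=[C:6](c1cccc(Cl)c1)C(F)(F)F`, whose methylene end is C1 and whose other alkene carbon is C6, bearing the chlorinated aryl ring and the trifluoromethyl group.

Which bonds are new on the right? Both are second bonds between atoms already joined on the left. C1-C6 rises to a double bond in the alkene, and O9-C4 rises to a double bond in carbon dioxide.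

Reaction energies are differences between the separate, relaxed molecules of the two sides; the energies are electronic, in the gas phase; one set of geometries, optimised at B3LYP-D3(BJ)/def2-SVP, serves both levels. At M06-2X/def2-TZVP this step's reaction energy is -11.2 kcal/mol; at ωB97M-V/def2-TZVP it is -9.2 kcal/mol: a shift of +2.0 kcal/mol. Within the class, over 172 counted steps, the median shift is +1.9 kcal/mol and eight of ten fall between +1.2 kcal/mol and +2.3 kcal/mol; this step, one of those counted, lies inside that span. Given a further step of the class, add 1.9 kcal/mol to its reaction energy at M06-2X/def2-TZVP to estimate the one at ωB97M-V/def2-TZVP, with a margin of 0.7 kcal/mol (how far the span above reaches from its median); what the margin covers is the shift's spread among the counted steps, not the error of either level. This step by the rule: -11.2 kcal/mol plus 1.9 kcal/mol comes to -9.3 kcal/mol; the calculation at ωB97M-V/def2-TZVP has -9.2 kcal/mol, a gap of 0.1 kcal/mol, inside the margin.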